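`N#CC[N:5]=[N+:3]=[N-:1].CO[C:6](C)=[CH2:2]>>CO[C@:6]1(C)[N:1]=[N:3][N:5](CC#N)[CH2:2]1`

Of the three nitrogen atoms of the azide group, is it the middle one, drawn with the positive formal charge, whose charge changes most on the way to the transition state?

The azide is `N#CC[N:5]=[N+:3]=[N-:1]`, an azido group on a methylene carbon that also bears a cyano group. The alkene is `CO[C:6](C)=[CH2:2]`, a terminal double bond whose inner carbon bears a methyl and a methoxy group. The product `CO[C@:6]1(C)[N:1]=[N:3][N:5](CC#N)[CH2:2]1` is a five-membered ring. Two bonds form: N5-C2 and N1-C6.

For the azide and the alkene, at the reactant end of the path the two partners lie side by side in one complex.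

In e, and in the order reactant end of the path, transition state, product end, the labelled atoms bear these IAO charges, at B3LYP-D3(BJ)/def2-SVP: N5 -0.28, -0.21, -0.11; N3 0.34, 0.18, -0.02; N1 -0.18, -0.19, -0.20; C2 -0.38, -0.29, -0.18; C6 0.21, 0.21, 0.30.

N3 is the middle nitrogen of the azide, bonded to N5 on one side and to N1 on the other, and in the calculation on the way to the transition state N3 has become more negative by 0.16 e: the largest such shift among the labelled atoms.

Bond by bond, the Wiberg order (IAO basis, at B3LYP-D3(BJ)/def2-SVP) at the reactant end of the path, the transition state, the product end: N5-C2 0.00, 0.33, 0.98; N1-C6 0.00, 0.29, 0.93; N5-N3 1.53, 1.38, 1.12; C2-C6 1.84, 1.48, 0.97; N3-N1 2.32, 2.11, 1.83.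

The synchronicity at the transition state is 0.96: it is counted only over the bonds that form or break (N5-C2 and N1-C6), not over those that only change their order, and 1 would mean that all of them have gone through the same share of their change in bond order.

N1-C6 and N5-C2 make up 51% and 49% of the stretching of the two forming bonds in the transition state's imaginary mode (399i cm-1): about even shares.

Reactant end of the path, transition state, product end: in that order, the sum of the Wiberg orders of the changing bonds that end at one atom: N3 (N5-N3 and N3-N1): 3.85, 3.49, 2.95, the transition state's neither the lowest nor the highest of the three by as much as 0.10.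

For the ring closure of the azide onto the alkene the calculation gives a barrier of 25.4 kcal/mol in electronic energy above the separated molecules at ωB97M-V/def2-TZVP//B3LYP-D3(BJ)/def2-SVP in the gas phase.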